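`COC(C[C@:3](C)([CH3:2])[Se@:6](C)=[O:1])OC`

Question: for this one step, what barrier and what reaction energy does each available level give on a single set of optimised structures?

C3 is a carbon with four carbon or selenium neighbours: Se6, a methyl group, the methyl carbon C2, and a methylene that leads to a carbon bearing two methoxy groups. Se6 carries a methyl group of its own and the oxygen O1. H2 is one of the hydrogens on C2. The step as drawn is `COC(C[C@:3](C)([CH3:2])[Se@:6](C)=[O:1])OC>>COC(C[C:3](C)=[CH2:2])OC.C[Se:6][OH:1]`. Reading the two sides against each other, H2-O1 forms, while H2-C2 and C3-Se6 break. C2-C3 rises to a double bond, and Se6-O1 drops to a single bond. The chain with its two methoxy groups stays untouched and ends up in `[CH2:2]=[C:3](C)CC(OC)OC`, and selenium leaves with its methyl group and with O1, now bearing the former H2, as `C[Se]O`.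

As drawn, from left to right, this step is a selenoxide syn elimination.

Two things stay open. How high is the saddle point on the way between these two sides? And how far does that number differ from one level to the next?

The saddle point and the minima on both sides were optimised at B3LYP-D3(BJ)/def2-SVP, and each further level below is a single point on those structures. The level is B3LYP-D3(BJ)/def2-SVP in the gas phase, the energies are given in electronic energy and a barrier is counted from the reactant at its lowest located minimum, unless something else is named.

The calculation places the saddle point of this step at a 19.5 kcal/mol barrier in electronic energy above the reactant at its lowest located minimum at B3LYP-D3(BJ)/def2-SVP in the gas phase. The two sides of the reaction are separated by a 5.4 kcal/mol reaction energy in electronic energy between the separate, relaxed molecules of the two sides at B3LYP-D3(BJ)/def2-SVP in the gas phase.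

Next comes the B3LYP entry among the levels, B3LYP/def2-SVP. Its single points give an 18.9 kcal/mol barrier in electronic energy above the reactant at its lowest located minimum at B3LYP/def2-SVP//B3LYP-D3(BJ)/def2-SVP in the gas phase. For the overall step they give a -4.9 kcal/mol reaction energy in electronic energy between the separate, relaxed molecules of the two sides at B3LYP/def2-SVP//B3LYP-D3(BJ)/def2-SVP in the gas phase. With B3LYP-D3(BJ)/def2-SVP as the reference, B3LYP/def2-SVP//B3LYP-D3(BJ)/def2-SVP moves the barrier, counted from the reactant at its lowest located minimum, by no more than 0.6 kcal/mol, in electronic energy in the gas phase: the two values count as about the same.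

Another functional, on the same structures and the same basis set, is PBE0-D3(BJ)/def2-SVP. The saddle point now stands at a 21.0 kcal/mol barrier in electronic energy above the reactant at its lowest located minimum at PBE0-D3(BJ)/def2-SVP//B3LYP-D3(BJ)/def2-SVP in the gas phase. The overall step carries an 8.5 kcal/mol reaction energy in electronic energy between the separate, relaxed molecules of the two sides at PBE0-D3(BJ)/def2-SVP//B3LYP-D3(BJ)/def2-SVP in the gas phase. With B3LYP-D3(BJ)/def2-SVP as the reference, PBE0-D3(BJ)/def2-SVP//B3LYP-D3(BJ)/def2-SVP gives a barrier, counted from the reactant at its lowest located minimum, that is 1.5 kcal/mol higher, in electronic energy in the gas phase.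

The remaining level is ωB97X-D/def2-SVP. Single points on the same structures yield a 24.6 kcal/mol barrier in electronic energy above the reactant at its lowest located minimum at ωB97X-D/def2-SVP//B3LYP-D3(BJ)/def2-SVP in the gas phase. For the two sides they yield a 3.7 kcal/mol reaction energy in electronic energy between the separate, relaxed molecules of the two sides at ωB97X-D/def2-SVP//B3LYP-D3(BJ)/def2-SVP in the gas phase. With B3LYP-D3(BJ)/def2-SVP as the reference, ωB97X-D/def2-SVP//B3LYP-D3(BJ)/def2-SVP gives a barrier, counted from the reactant at its lowest located minimum, that is 5.1 kcal/mol higher, in electronic energy in the gas phase.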